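Start with the ring: in `O=[N+]([O-])c1ccc([C:4]#[N+:1][O-:8])cc1.COC(=O)[C:2]#[C:6]C(F)(F)F>>COC(=O)[c:2]1[o:8][n:1][c:4](-c2ccc([N+](=O)[O-])cc2)[c:6]1C(F)(F)F`, the reacting atoms at the saddle point form a ring of five atoms, C4, N1, O8, C2 and C6. Three of them come from `O=[N+]([O-])c1ccc([C:4]#[N+:1][O-:8])cc1`, a chain of atoms: C4 carries the nitrophenyl group and is triple-bonded to N1, N1 bears a formal plus charge and is singly bonded to O8, and O8 bears a formal minus charge. The other two come from `COC(=O)[C:2]#[C:6]C(F)(F)F`: C2 and C6 are the two ends of the carbon-carbon triple bond, with the ester group on C2 and the trifluoromethyl group on C6. So the ends of the chain meet the ends of the triple bond, C4 with C6 and O8 with C2. C4-C6 is a new bond and O8-C2 is a new bond, which makes two bonds that form. C4-N1 drops to a double bond, and C6-C2 drops to a double bond. N1-O8 is drawn as a single bond on both sides. The formal charges on N1 and O8 are gone in the drawn product.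

The product `COC(=O)[c:2]1[o:8][n:1][c:4](-c2ccc([N+](=O)[O-])cc2)[c:6]1C(F)(F)F` has a five-membered ring holding one oxygen, one nitrogen and three carbons. Going round it from O8 you meet N1, C4, C6, C2 and then O8 again. The nitrophenyl group stands on C4, next to N1; the trifluoromethyl group stands on C6, between C4 and C2; the ester group stands on C2, next to O8. Note to self: read this placement off the labels each time, the two ends of the triple bond carry different groups. The nitro group, the ester group and the trifluoromethyl group keep all their bonds as drawn.

No structure was relaxed in a solvent: each number there rests on single points at the gas-phase geometries and is set against the gas phase; energies are electronic, at B3LYP-D3(BJ)/def2-SVP, the barrier counted from the complex of the two partners; 0.5 kcal/mol or less counts as about the same. For this ring closure the calculation finds a barrier of 14.3 kcal/mol in the gas phase. Acetonitrile raises the barrier by 0.1 kcal/mol in the conductor-like model and raises it by 0.5 kcal/mol in SMD: both count as about the same as in the gas phase. Toluene leaves the barrier unchanged to the tenth of a kcal/mol in the conductor-like model and raises it by 0.7 kcal/mol in SMD: the first counts as about the same as in the gas phase. Acetonitrile and toluene leave the barrier about where the other does, 0.1 kcal/mol apart, both in the conductor-like model. The charges are IAO charges. The labelled atoms are C4, N1 and O8 of the three-atom chain and C2 and C6 of the triple bond; C4-C6 and O8-C2 form, and C4-N1 and C6-C2 drop to double bonds. At the transition state the labelled atoms bear about as much charge, signs aside, as at the reactant end of the path. Of every 100 steps computed alike whose labelled atoms bear about as much charge, signs aside, at the transition state, acetonitrile in the conductor-like model lowers the barrier in 51, leaves it about the same in 33 and raises it in 16: this step is one of the 33 with about the same barrier; in SMD acetonitrile leaves this step's barrier about the same.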